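The bonds to be made and broken can be read from the labels of `[CH:8]1=[CH:6][CH2:5][N:4]=[N:3][CH2:7]1>>[CH:8]([CH:6]=[CH2:5])=[CH2:7].[N:4]#[N:3]`.

As drawn, from left to right, this step is a retro-Diels-Alder loss of dinitrogen from a 3,6-dihydropyridazine to a diene.

The reactant, `[CH:8]1=[CH:6][CH2:5][N:4]=[N:3][CH2:7]1`, is a six-membered ring of four carbons and two nitrogens, read round as C8, C6, C5, N4, N3, C7 and back to C8. The ring holds two double bonds, C6-C8 between two carbons and N3-N4 between the two nitrogens. The nitrogens are joined to each other and carry no hydrogen. C5 and C7 are methylene carbons, each bearing two hydrogens, and each links a nitrogen to a ring carbon: C5 joins N4 to C6, and C7 joins N3 to C8. C6 and C8 each bear one hydrogen. No substituent stands anywhere on the ring.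

The two bonds that break are C5-N4 and C7-N3, the two links between the nitrogens and the carbon frame. As drawn, no new bond forms between atoms that were apart; the remaining changes are changes of order along bonds already there. C5-C6 rises to a double bond, and C8-C7 rises to a double bond. C6-C8 drops to a single bond. N3-N4 rises to a triple bond. Every hydrogen stays on the carbon that bears it.

The ring is gone, and two molecules stand in its place: the diene `[CH2:7]=[CH:8][CH:6]=[CH2:5]`, an open chain of four carbons with methylene ends at C5 and C7, each now bonded to one carbon, and dinitrogen, `[N:4]#[N:3]`, with N3 and N4 bound to nothing else.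

The geometries come from B3LYP-D3(BJ)/def2-SVP; the barriers, electronic energies in the gas phase, count from the reactant at its lowest located minimum. This step's barrier reads 11.4 kcal/mol at M06-2X/def2-TZVP and 12.5 kcal/mol at ωB97M-V/def2-TZVP, a move by +1.1 kcal/mol. Its class, 326 steps computed alike, has a median of +1.1 kcal/mol for that change, with eight of ten from +0.9 kcal/mol to +1.5 kcal/mol: this step lies inside that span. Add the class's median to a barrier at M06-2X/def2-TZVP: in eight of ten or more of these steps the sum lay within 0.4 kcal/mol of the barrier at ωB97M-V/def2-TZVP; on a next step of the class allow for as much. Tried on this step: 12.5 kcal/mol expected, 12.5 kcal/mol found at ωB97M-V/def2-TZVP: off by 0.0 kcal/mol, inside the allowance.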